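The ring of the reacting atoms at the saddle point of `CC(C)/[CH:4]=[S+:9]/[O-:5].C/[CH:1]=[CH:3]/OC(F)(F)F>>CC(C)[C@@H:4]1[S:9][O:5][C@H:1](C)[C@H:3]1OC(F)(F)F` has five members: C4, S9, O5, C1 and C3. The step drawn here, read from left to right, is a 1,3-dipolar cycloaddition of a sulfine (a thiocarbonyl oxide) to an alkene.

Which bonds change on the way across? Two molecules stand on the left. In `CC(C)/[CH:4]=[S+:9]/[O-:5]`, C4 carries the isopropyl group and is doubly bonded to S9, and S9 carries O5, with a positive formal charge on sulfur and a negative one on oxygen. In `C/[CH:1]=[CH:3]/OC(F)(F)F`, C1 carries a methyl group, C3 carries the trifluoromethoxy group, and a double bond joins C1 to C3. Two bonds form: C4-C3 and O5-C1. C4-S9 drops to a single bond. C3-C1 drops to a single bond. The product on the right is one five-membered ring of carbon, sulfur and oxygen, and its drawing carries formal charge on neither S9 nor O5.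

What shape does the saddle point take? It is endo, with the methyl group on C1 as the reference group.

Where do the geometries come from? The saddle point and the minima on both sides were optimised at B3LYP-D3(BJ)/def2-SVP. The two other levels, PBE0-D3(BJ)/def2-TZVP and ωB97X-D/6-311+G(d,p), are single points on those geometries.

What does each single point do to the barrier of this step? Barriers are counted from the separated molecules; unless something else is named they are given in electronic energy, in the gas phase, at B3LYP-D3(BJ)/def2-SVP. For the first of the two single points, set against B3LYP-D3(BJ)/def2-SVP, PBE0-D3(BJ)/def2-TZVP//B3LYP-D3(BJ)/def2-SVP raises the barrier, counted from the separated molecules, by 8.8 kcal/mol, both in electronic energy in the gas phase. Turning to the second single point, set against B3LYP-D3(BJ)/def2-SVP, ωB97X-D/6-311+G(d,p)//B3LYP-D3(BJ)/def2-SVP raises the barrier, counted from the separated molecules, by 8.1 kcal/mol, both in electronic energy in the gas phase.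

And how high is the barrier to joining C4 to C3 and O5 to C1 at each of the three levels? In the calculation, the barrier in electronic energy above the separated molecules in the gas phase, always with the saddle point and the minima on both sides as optimised at B3LYP-D3(BJ)/def2-SVP, comes to 8.3 kcal/mol at B3LYP-D3(BJ)/def2-SVP, 17.1 kcal/mol at PBE0-D3(BJ)/def2-TZVP and 16.4 kcal/mol at ωB97X-D/6-311+G(d,p).

What energy separates the two molecules on the left from the ring on the right? For this step the calculation arrives at a reaction energy in electronic energy between the separate, relaxed molecules of the two sides at B3LYP-D3(BJ)/def2-SVP in the gas phase that comes to -47.6 kcal/mol. The first single point yields a reaction energy in electronic energy between the separate, relaxed molecules of the two sides at PBE0-D3(BJ)/def2-TZVP//B3LYP-D3(BJ)/def2-SVP in the gas phase that comes to -36.9 kcal/mol. The second single point yields a reaction energy in electronic energy between the separate, relaxed molecules of the two sides at ωB97X-D/6-311+G(d,p)//B3LYP-D3(BJ)/def2-SVP in the gas phase that comes to -45.8 kcal/mol. Outside that comparison, ωB97M-V/def2-TZVP, which benchmarks usually find more accurate, gives this step a barrier of 19.6 kcal/mol and a reaction energy of -39.1 kcal/mol on the same geometries.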